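`C[C:4]#[N+:3][O-:1].O=[N+]([O-])/[CH:2]=[CH:6]/C1CC1>>C[C:4]1=[N:3][O:1][C@@H:6](C2CC2)[C@@H:2]1[N+](=O)[O-]`

`C[C:4]#[N+:3][O-:1].CO/[CH:6]=[CH:2]/[N+](=O)[O-]>>CO[C@H:6]1[O:1][N:3]=[C:4](C)[C@@H:2]1[N+](=O)[O-]`

As drawn, from left to right, either reaction is a 1,3-dipolar cycloaddition of a nitrile oxide to an alkene.

Both reactions start from the same molecule, acetonitrile oxide: a methyl group on C4, a triple bond from C4 to N3, and O1 on N3, with a formal positive charge on N3 and a formal negative charge on O1. Both also use an alkene with a trans double bond between C2 and C6, and C2 carries a nitro group in each. In the cyclopropyl member and the methoxy member alike, two bonds form, C4-C2 and O1-C6, and no bond breaks. C4-N3 drops to a double bond and C2-C6 drops to a single bond. The one group that differs stands on C6: a three-membered carbon ring, attached through one of its carbons, in the cyclopropyl member, and a methoxy group, attached through its oxygen, in the methoxy member. C6 gains a bond to O1, which places the varied group directly on a reacting atom. Each product is an isoxazoline, whose ring holds five atoms: O1, N3, C4, C2 and C6. In it, C4 keeps the methyl group and is doubly bonded to N3, C2 keeps the nitro group, and C6 keeps the varied group. In the product of the methoxy member, C6 bears two oxygen atoms.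

Every barrier below is an electronic energy in the gas phase; a barrier means, for both members, the height above the separated molecules; at 1.0 kcal/mol or less a gap counts as too close to call; one set of geometries, from B3LYP-D3(BJ)/def2-SVP, serves both levels.

For the cyclopropyl member the barrier at B3LYP/def2-SVP is 13.9 kcal/mol, for the methoxy member it is 12.7 kcal/mol; between the two lies a gap of 1.2 kcal/mol, the methoxy member being the lower.

At B3LYP-D3(BJ)/def2-SVP, the cyclopropyl member has a barrier of 6.5 kcal/mol and the methoxy member one of 6.1 kcal/mol, a gap of 0.4 kcal/mol: too close to call.

Set against B3LYP/def2-SVP, B3LYP-D3(BJ)/def2-SVP moves the cyclopropyl member's barrier by -7.4 kcal/mol and the methoxy member's by -6.6 kcal/mol; with its sign, as the methoxy member's barrier less the cyclopropyl member's, the gap reads -1.2 kcal/mol and then -0.4 kcal/mol: a move of 0.8 kcal/mol.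

Across 781 counted pairs of 884 reactions in this class, by size, the median move is 7.6 kcal/mol for a barrier and 0.5 kcal/mol for a gap, and eight gaps of ten move by 1.2 kcal/mol or less; among the 420 pairs with a called gap at B3LYP/def2-SVP the order is the same at B3LYP-D3(BJ)/def2-SVP for 353, the other way round for 8 and too close to call for 59; the count takes in this pair too.

For a further pair of this class, the gap at B3LYP-D3(BJ)/def2-SVP is estimated as the gap at B3LYP/def2-SVP, plus or minus 1.2 kcal/mol in eight cases of ten; against a gap's 0.5 kcal/mol, a barrier's own median move is 7.6 kcal/mol: twice as much or more; the 1.2 kcal/mol comes from the spread of the gaps' moves and says nothing of the error of either level.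

The gap of this pair moves by 0.8 kcal/mol, which lies within the 1.2 kcal/mol that covers eight cases of ten; the pair's order, called at B3LYP/def2-SVP, comes too close to call at B3LYP-D3(BJ)/def2-SVP.

How often such an estimate holds was counted on some computed cases of the class; for further cases it may hold less often.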